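Student: What would somebody foresee for this cycloaddition from the drawn structures alone, and how high does the barrier come out?

The forecaster thought at once of a dipolar cycloaddition that closes an isoxazoline ring across one vinyl group of the ketone. Before I go on, the names: partner A is `[O-:7][N+:3]#[C:1]Cl`, which bears C1, N3 and O7, and partner B is `C=CC(=O)[CH:5]=[CH2:6]`, which bears C5 and C6. As drawn, `Cl[C:1]#[N+:3][O-:7].C=CC(=O)[CH:5]=[CH2:6]>>C=CC(=O)[C@H:5]1[C:1](Cl)=[N:3][O:7][CH2:6]1`, C1-C5 forms and O7-C6 forms, so the product holds a ring of five atoms, with the chlorine still on C1 and the acyl group on C5.

Now the reasoning behind the guesses. The forecaster reasoned that the carbonyl group pulls electron density out of the alkene, so that the dipole would act mainly as the giver of electrons. It thought that the chlorine makes the dipole carbon more electrophilic and the oxygen less nucleophilic, so that C1 should reach toward the alkene with the greater eagerness. The forecaster judged this orientation, with the dipole carbon going to the inner alkene carbon, to be the less usual one, and it expected the contact with the acyl-bearing carbon to add something to the barrier. From the same argument about carbon and oxygen, the carbon-carbon contact was expected to be the shorter of the two at the saddle point, and the oxygen-carbon contact was expected to be the longer. Finally, the forecaster argued that trading pi bonds for two sigma bonds should release much heat, and that the transition state should therefore be early.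

Let us go through the calculation one item at a time, starting with geometry. The reacting atoms form a ring of five atoms at the saddle point, with the ketone's carbonyl group s-cis to the reacting double bond. The optimised saddle point has a C1-C5 distance of 2.34 Å at the transition state. On this carbon-carbon contact, the forecast of 2.18 Å for C1-C5 was 0.16 Å too short. Across the ring, the other closing contact shows an O7-C6 distance of 2.27 Å. The forecast of 2.42 Å for O7-C6 was 0.15 Å too long, which counts as a hit. But the guess that the carbon-carbon contact would be shorter than the oxygen-carbon contact did not hold.

How far have the bonds come at that point? A word on the measures is needed: the bond orders are of Wiberg's kind, in the IAO basis and the charges are IAO charges, at B3LYP-D3(BJ)/def2-SVP. By these measures, C1-C5 has made 23% of its change in bond order at the transition state, and O7-C6 has made 25% of its change in bond order. As to where the saddle point lies on the path, the blind forecast that the transition state would be early holds: this is an early transition state.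

That leaves your question about height. The convention comes before any energy: energies are given in enthalpy at ωB97X-D/def2-TZVP//B3LYP-D3(BJ)/def2-SVP in the gas phase, unless something else is named, and a barrier is counted from the complex of the two partners. Measured between the two ends, the calculation gives a reaction energy in enthalpy between the minima at the two ends of the path at ωB97X-D/def2-TZVP//B3LYP-D3(BJ)/def2-SVP in the gas phase that comes to -48.2 kcal/mol. For the climb itself it arrives at a barrier in enthalpy above the complex of the two partners at ωB97X-D/def2-TZVP//B3LYP-D3(BJ)/def2-SVP in the gas phase that comes to 11.6 kcal/mol. Concerning that height, the blind forecast of 15.0 kcal/mol for the barrier in enthalpy above the complex of the two partners at ωB97X-D/def2-TZVP//B3LYP-D3(BJ)/def2-SVP in the gas phase was 3.4 kcal/mol too high.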